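`C[C:8]#[N+:6][O-:2].FC(F)(F)Oc1ccc([C:3]#[N:9])cc1`

Five atoms, C8, N6, O2, C3 and N9, make up the ring in which the bonds change at the saddle point of the reaction `C[C:8]#[N+:6][O-:2].FC(F)(F)Oc1ccc([C:3]#[N:9])cc1>>C[c:8]1[n:6][o:2][c:3](-c2ccc(OC(F)(F)F)cc2)[n:9]1`. The step drawn here, read from left to right, is a 1,3-dipolar cycloaddition of a nitrile oxide to a nitrile.

The nitrile oxide is `C[C:8]#[N+:6][O-:2]`, acetonitrile oxide. Its reacting unit runs from C8 through N6 to O2. C8 is joined to N6 by a triple bond, and N6 is joined to O2 by a single bond. N6 bears a formal positive charge and O2 a formal negative charge. The one substituent of this unit is a methyl group, and it stands on C8.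

The nitrile is `[N:9]#[C:3]c1ccc(OC(F)(F)F)cc1`, a benzene ring with two substituents para to each other. One is the cyano group, in which C3 and N9 are joined by a triple bond. C3 is attached to the benzene ring, and N9 is terminal. The other is a trifluoromethoxy group, in which an oxygen atom links the benzene ring to a carbon bearing three fluorine atoms. None of the bonds of this group changes.

Two bonds form between the molecules. C8-N9 joins the carbon of the nitrile oxide to the nitrogen of the nitrile, and O2-C3 joins the oxygen of the nitrile oxide to the carbon of the nitrile. With the new ring written in alternating bonds, C8-N6 drops to a double bond, and so does N9-C3. N6-O2 is drawn as a single link on both sides.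

The product `C[c:8]1[n:6][o:2][c:3](-c2ccc(OC(F)(F)F)cc2)[n:9]1` is an oxadiazole. What is new in it is a five-membered ring of two carbons, two nitrogens and one oxygen, with the methyl group on C8 and the substituted benzene ring on C3; N6 and O2 are now neutral.

In this class two molecules meet at the saddle point; level, geometries and harmonic frequencies: B3LYP-D3(BJ)/def2-SVP, gas phase; both barriers count from the separated molecules. The energy that vibrations keep at absolute zero, the zero-point energy, differs between starting point and saddle point: that difference is added. The barrier goes from 9.5 kcal/mol in electronic energy to 10.2 kcal/mol with zero-point energy: by +0.7 kcal/mol. Four in five of 56 counted reactions of the class show a correction from +0.4 kcal/mol to +1.2 kcal/mol, median +0.7 kcal/mol. Adding 0.7 kcal/mol to the electronic barrier of each of these reactions gave the one with zero-point energy to within 0.5 kcal/mol in at least four cases in five: the margin to keep. Here: 9.5 kcal/mol plus 0.7 kcal/mol makes 10.2 kcal/mol, against 10.2 kcal/mol computed: 0.0 kcal/mol apart, inside the margin.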